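`C/[N+:9]([CH2-:5])=[CH:3]/C#N.C[N:4]=[CH2:8]`

The bonds we have to make are C3-N4 and C5-C8, and the reaction on the board is `C/[N+:9]([CH2-:5])=[CH:3]/C#N.C[N:4]=[CH2:8]>>C[N:9]1[CH2:5][CH2:8][N:4](C)[CH:3]1C#N`. As drawn, from left to right, this step is a 1,3-dipolar cycloaddition of an azomethine ylide to an imine.

Let us read the left side atom by atom. In `[CH2-:5]/[N+:9](C)=[CH:3]\C#N`, C5 is a methylene end and carries the formal negative charge. N9 carries the formal positive charge and a methyl group, and it is joined to both C5 and C3. C3 bears the cyano group and is the other neighbour of N9. In `[CH2:8]=[N:4]C`, N4 bears a methyl group and C8 is a methylene end, with a double bond between the two.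

Now we pair the ends. C5 reaches C8, C3 reaches N4, and the chain C5, N9, C3 closes onto N4 and C8, so a ring closes. No bond breaks as drawn, and C3-N9 and N4-C8 each drop to a single bond. The right side, `C[N:9]1[CH2:5][CH2:8][N:4](C)[CH:3]1C#N`, is a neutral five-membered ring with two methylated ring nitrogens and the cyano group on the carbon between them. The cyano group stays on C3 throughout, and the methyl groups stay on N4 and N9.

With the drawing read, we want a path from the left side to the right, and numbers for it. Two conventions go on the board. What follows is electronic energy at B3LYP-D3(BJ)/def2-SVP in the gas phase, with each barrier counted from the complex of the two partners, wherever nothing else is named. By bond order is meant the Wiberg bond order in the IAO basis.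

The path has a single stage. The transition state we follow has the exo shape. Where does the transition state lie? The transition state comes at 41% of the stretch of the path in which the bonds change. How high does it stand? In the calculation the climb comes to a barrier of 9.7 kcal/mol above the complex of the two partners, in electronic energy at B3LYP-D3(BJ)/def2-SVP in the gas phase. Beside it stands a barrier of 11.9 kcal/mol above the complex of the two partners, in electronic energy at ωB97M-V/def2-TZVP//B3LYP-D3(BJ)/def2-SVP in the gas phase. How far have the two forming bonds come there? The two forming bonds have made 34% of their change in bond order at the transition state, on average: by that measure (under 40% early, over 60% late) it is early; where it lies on the way, in per cent of the stretch, is another measure.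

Past the transition state we keep our eyes on C3-N4 and C5-C8. 51% of the way along the stretch of the path in which the bonds change, the electronic energy at B3LYP-D3(BJ)/def2-SVP in the gas phase lies 7.5 kcal/mol above the complex of the two partners; C3-N4 measures 2.38 Å (bond order 0.35), C5-C8 measures 1.92 Å (0.64). We stay with C3, N4, C5 and C8 for the next point. 99% of the way along that stretch, the energy lies at -30.1 kcal/mol; C3-N4 measures 1.64 Å (bond order 0.87), C5-C8 measures 1.55 Å (0.98).

At 99% of that stretch the path is not yet at its end: the energy there lies 8.9 kcal/mol above the minimum at the product end of the path. The step comes out with a reaction energy of -39.0 kcal/mol between the minima at the two ends of the path, in electronic energy at B3LYP-D3(BJ)/def2-SVP in the gas phase.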